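How high is the barrier of this step, and how far does that figure depend on the kind of calculation: `O=[C:8]1[CH2:6][C@@:2](c2ccco2)(C(F)(F)F)[O:9]1>>O=[C:8]=[CH2:6].FC(F)(F)[C:2](c1ccco1)=[O:9]`?

Two bonds have to break here, C6-C2 and O9-C8, and two bonds that are single in the reactant, C6-C8 and C2-O9, each rise to a double bond. The step drawn here, read from left to right, is a [2+2] cycloreversion of a beta-lactone to a ketene and a carbonyl compound.

Let us take the reactant atom by atom. Its core is a four-membered ring of C8, C6, C2 and O9. C8 is the carbonyl carbon of the lactone: it carries an oxygen outside the ring by a double bond, and it is joined to the ring oxygen O9 and to C6. C6 is a methylene group with two hydrogens, and it stands between C8 and C2. C2 carries no hydrogen. Its four bonds go to O9, to C6, to a trifluoromethyl group and to a furan ring, which is attached through the furan carbon next to the furan oxygen. These four substituents are all different, so C2 is a stereocentre, and the reactant is drawn as a single enantiomer.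

Opening the ring gives two molecules. One is the ketene, in which C8 keeps its carbonyl oxygen and gains a double bond to C6, a methylene end with its two hydrogens. The other is the carbonyl compound, in which C2 has a double bond to O9 and bears the furan ring and the trifluoromethyl group. The stereocentre of the reactant is gone.

The geometries come from B3LYP-D3(BJ)/def2-SVP; the barriers, electronic energies in the gas phase, count from the reactant at its lowest located minimum. The barrier of this step: 50.1 kcal/mol at B3LYP-D3(BJ)/def2-SVP; 58.8 kcal/mol at ωB97M-V/def2-TZVP; the move, +8.7 kcal/mol. For that change the class's median is +5.4 kcal/mol over 161 steps computed alike; eight of ten lie between +3.5 kcal/mol and +7.9 kcal/mol; this step lies over the upper end of that span. A next step of this class computed alike: its barrier at B3LYP-D3(BJ)/def2-SVP plus the class's median, give or take 2.5 kcal/mol, is what to expect at ωB97M-V/def2-TZVP: it held in eight of ten or more of these steps. For this step the sum did not come within the allowance: 55.5 kcal/mol, 3.3 kcal/mol from its barrier at ωB97M-V/def2-TZVP.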